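`C[C:4](N)=[O:3].C[O:9][CH2:1]C`

Two bonds have to be made, O9-C4 and C1-O3, and one has to be given up, C1-O9. The whole change is `C[C:4](N)=[O:3].C[O:9][CH2:1]C>>C[O:9][C:4](C)(N)[O:3][CH2:1]C`. The reactants are the amide `C[C:4](N)=[O:3]` and the ether `C[CH2:1][O:9]C`. In the amide, C4 carries a methyl group, an amino group and the doubly bonded oxygen O3. In the ether, O9 carries a methyl group and the ethyl group, whose methylene carbon is C1. In the product `C[CH2:1][O:3][C:4](C)(N)[O:9]C`, C4 has four single bonds: to its methyl group, to the amino group, to the methoxy oxygen O9 and to O3, which now holds the ethyl group through C1. The ether is thus added across the carbonyl group, the methoxy part going to carbon and the ethyl part to oxygen. C4-O3 drops to a single bond. The four reacting atoms C4, O3, C1 and O9 form a ring of four atoms at the saddle point, and C1 is the atom handed over from one oxygen to the other.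

How close are the atoms of this ring at the saddle point? The calculation gives lengths of 1.58 Å for O9-C4 and 2.16 Å for C1-O3 and 2.05 Å for C1-O9 at the transition state. A distance alone does not say how much of a bond is present, so bond orders are needed; charges are IAO charges and bond orders are Wiberg bond orders in the IAO basis, at B3LYP-D3(BJ)/def2-SVP on the data set's geometries. For the bond from the ether oxygen to the carbonyl carbon the calculation finds O9-C4 with a bond order of 0.67 at the transition state, and for the carbonyl bond itself C4-O3 with a bond order of 1.22. What does C1 hold on its two sides? The calculation gives C1-O3 with a bond order of 0.37 and C1-O9 with a bond order of 0.37. Which of the two new bonds has come further? Here O9-C4 has made 70% of its change in bond order, and C1-O3 has made 39% of its change in bond order. For the two bonds at C1, at the transition state, C1-O9 is further along than C1-O3. How evenly is the change spread over the ring, and where does the saddle point stand between the two sides? The calculation yields a synchronicity of 0.84 at the transition state, and this is a central transition state.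

How is the charge spread over the carbon that changes hands and the oxygen that receives it? The calculation places C1 with a charge of -0.01 e at the transition state and O3 with a charge of -0.60 e.

What does this four-membered arrangement cost? On the convention for the energies: barriers are counted from the separate reactants, each as the data set optimised it on its own; unless something else is named they are given in electronic energy, in the gas phase, at B3LYP-D3/TZVP. The saddle point and the energies, at B3LYP-D3/TZVP, come from the RGD1 data set, which assigned the saddle point to this reaction with a trained classifier and reports no path followed from it at a DFT level; ours, on the data set's geometries, are the bond orders and charges, at B3LYP-D3(BJ)/def2-SVP. The calculation gives a barrier in electronic energy at B3LYP-D3/TZVP in the gas phase (above the separate reactants, each as the data set optimised it on its own) that comes to 73.9 kcal/mol. How do the two sides compare? The calculation gives a reaction energy of 8.6 kcal/mol in electronic energy at B3LYP-D3/TZVP in the gas phase (between the molecules of the two sides, each as the data set optimised it on its own). For the way back, in which the product splits into amide and ether again, it gives a reverse barrier in electronic energy at B3LYP-D3/TZVP in the gas phase (above the product as the data set optimised it on its own) that comes to 65.3 kcal/mol.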